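Notes to self on `c1ccc(O[C:2](/[CH:8]=[CH:4]\[CH:1]=[CH2:5])=[CH2:9])cc1>>c1ccc(O[C:2]2=[CH:8][CH:4]=[CH:1][CH2:5][CH2:9]2)cc1`. Start from the drawing. The reactant `[CH2:5]=[CH:1]/[CH:4]=[CH:8]\[C:2](=[CH2:9])Oc1ccccc1` is an open chain of three double bonds: C5-C1, C4-C8 and C2-C9. C5 and C9 are both terminal methylene carbons. C2 carries the phenoxy oxygen; C1, C4 and C8 each carry one hydrogen. The phenyl ring itself takes no part in the bond changes.

The product `[CH:4]1=[CH:1][CH2:5][CH2:9][C:2](Oc2ccccc2)=[CH:8]1` has a six-membered carbocycle with the phenoxy group still on C2. To get there, C5-C9 forms. C5-C1 drops to a single bond, C4-C8 drops to a single bond, C2-C9 drops to a single bond. C1-C4 rises to a double bond and C8-C2 rises to a double bond. One saddle point, then.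

How high is the barrier? And which number do I mean when I say that? Convention before anything: what follows is electronic energy at ωB97M-V/def2-TZVP on geometries from B3LYP-D3(BJ)/def2-SVP in the gas phase wherever nothing else is named, with each barrier counted from the reactant at its lowest located minimum. For this ring closure the calculation gives a barrier of 29.3 kcal/mol in electronic energy above the reactant at its lowest located minimum at ωB97M-V/def2-TZVP//B3LYP-D3(BJ)/def2-SVP in the gas phase.

Now the kinds of energy. With vibrations at their ground level included I get a barrier of 29.1 kcal/mol in electronic energy with zero-point energy above the reactant at its lowest located minimum at ωB97M-V/def2-TZVP//B3LYP-D3(BJ)/def2-SVP in the gas phase. The thermal step on from that leads to a barrier of 28.4 kcal/mol in enthalpy above the reactant at its lowest located minimum at ωB97M-V/def2-TZVP//B3LYP-D3(BJ)/def2-SVP in the gas phase. The free energy of activation is the free-energy difference between the saddle point and the reactant, and it is the quantity that enters a rate expression. Here it comes out as a barrier of 30.5 kcal/mol in free energy (harmonic, 1 atm) above the reactant at its lowest located minimum at ωB97M-V/def2-TZVP//B3LYP-D3(BJ)/def2-SVP in the gas phase. As a shift, going from electronic energy to free energy (harmonic, 1 atm) at B3LYP-D3(BJ)/def2-SVP in the gas phase raises the barrier, counted from the reactant at its lowest located minimum, by 1.2 kcal/mol. Treating the low modes differently yields a barrier of 30.1 kcal/mol in free energy (low modes after Grimme, 1 atm) above the reactant at its lowest located minimum at ωB97M-V/def2-TZVP//B3LYP-D3(BJ)/def2-SVP in the gas phase. Changing the standard state leaves me with a barrier of 30.5 kcal/mol in free energy (harmonic, 1 M) above the reactant at its lowest located minimum at ωB97M-V/def2-TZVP//B3LYP-D3(BJ)/def2-SVP in the gas phase.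

Next the level, geometries untouched: with the saddle point and the minima on both sides kept as optimised at B3LYP-D3(BJ)/def2-SVP, the barrier in electronic energy above the reactant at its lowest located minimum in the gas phase comes to 26.9 kcal/mol at B3LYP-D3(BJ)/def2-SVP, 27.7 kcal/mol at B3LYP-D3(BJ)/def2-TZVP, 29.5 kcal/mol at M06-2X/def2-TZVP, 28.4 kcal/mol at ωB97X-D/def2-SVP and 29.3 kcal/mol at ωB97M-V/def2-TZVP. Against the geometry's own level, going from B3LYP-D3(BJ)/def2-SVP to B3LYP-D3(BJ)/def2-TZVP//B3LYP-D3(BJ)/def2-SVP, in electronic energy in the gas phase, moves the barrier, counted from the reactant at its lowest located minimum, by 0.8 kcal/mol, which counts as about the same. Then going from B3LYP-D3(BJ)/def2-SVP to M06-2X/def2-TZVP//B3LYP-D3(BJ)/def2-SVP, in electronic energy in the gas phase, raises the barrier, counted from the reactant at its lowest located minimum, by 2.6 kcal/mol. Also, going from B3LYP-D3(BJ)/def2-SVP to ωB97X-D/def2-SVP//B3LYP-D3(BJ)/def2-SVP, in electronic energy in the gas phase, raises the barrier, counted from the reactant at its lowest located minimum, by 1.4 kcal/mol.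

Media come at the end. For acetonitrile, going from the gas phase to a conductor-like polarizable continuum model of acetonitrile at B3LYP-D3(BJ)/def2-SVP, in electronic energy, moves the barrier, counted from the reactant at its lowest located minimum, by 0.2 kcal/mol, which counts as about the same, and going from the gas phase to the SMD (solvation model based on density) continuum model of acetonitrile at B3LYP-D3(BJ)/def2-SVP, in electronic energy, moves the barrier, counted from the reactant at its lowest located minimum, by 0.9 kcal/mol, which counts as about the same. For toluene, going from the gas phase to a conductor-like polarizable continuum model of toluene at B3LYP-D3(BJ)/def2-SVP, in electronic energy, moves the barrier, counted from the reactant at its lowest located minimum, by 0.1 kcal/mol, which counts as about the same, and going from the gas phase to the SMD (solvation model based on density) continuum model of toluene at B3LYP-D3(BJ)/def2-SVP, in electronic energy, moves the barrier, counted from the reactant at its lowest located minimum, by 0.7 kcal/mol, which counts as about the same.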